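`FC(F)(F)O[C:6](/[CH:3]=[CH:8]/CCC[CH:2]=[CH2:1])=[CH2:5]`

The bonds at stake are C8-C2, C5-C1, C3-C6, C8-C3, C6-C5 and C2-C1, and you can find every one of them in the reaction as drawn: `FC(F)(F)O[C:6](/[CH:3]=[CH:8]/CCC[CH:2]=[CH2:1])=[CH2:5]>>FC(F)(F)O[C:6]1=[CH:3][C@H:8]2CCC[C@@H:2]2[CH2:1][CH2:5]1`. As drawn, from left to right, this step is an intramolecular Diels-Alder reaction.

Which of those six are new? Take the labels pair by pair and you will see that two bonds form. C8-C2 is a new bond, and C5-C1 is a new bond. Neither pair of atoms is joined in the reactant, and each pair is joined by a single bond in the product.

And the other four? They exist on both sides of the arrow, and they change order. C8-C3 drops to a single bond. C6-C5 drops to a single bond. C2-C1 drops to a single bond. C3-C6 rises to a double bond. Nothing leaves, so reactant and product are isomers.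

Now find the two partners inside the one molecule. Start at C5 and walk along the chain: a double bond to C6, a single bond to C3, a double bond to C8. Those four carbons are the diene. The dienophile is the double bond C2-C1, at the other end of the chain.

What is attached at each reacting atom? C5 is a bare methylene end, and so is C1. C6 bears no hydrogen. It bears an oxygen, and that oxygen bears a trifluoromethyl group, so you have a trifluoromethoxy group on an inner carbon of the diene. Oxygen sits on C6 alone. C3 bears one hydrogen. C8 bears one hydrogen and the tether, and C2 bears one hydrogen and the other end of that tether.

What is the tether? Three methylene groups in a row, linking C8 to C2. The double bond C8-C3 is drawn with C6 and the tether on opposite sides.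

What do you get at the end? In the product, a six-membered ring is fused to a five-membered ring. The two rings share the new bond C8-C2, and C8 and C2 are drawn as stereocentres. C6 still bears the trifluoromethoxy group, now on the double bond C3-C6.

How far a bond has come means the share that it has made of its change in Wiberg bond order between the path's two ends; energies are electronic, at B3LYP-D3(BJ)/def2-SVP, in the gas phase, counted from the minimum at the reactant end of the path. The barrier comes to 19.8 kcal/mol, the reaction energy to -36.1 kcal/mol. At the saddle point C8-C2 measures 2.22 Å (bond order 0.35) and C5-C1 measures 2.24 Å (bond order 0.39). On the mean the two forming bonds have come 37% of their way at the saddle point; the 166 steps of its class computed alike show a median of 35%, eight of ten between 33% and 38%: this step lies at the upper edge of that span. Up to a reaction energy of -36.3 kcal/mol, their median, these steps make up the more downhill half, with saddle points at a median of 34%; the other half at 37%: in this class the bonds have come less far at the saddle points of the more downhill steps; this step is of the less downhill half. The 87 classes computed alike, cut in three by their median reaction energies: in the most downhill third (-107.9 kcal/mol to -31.5 kcal/mol) the classes' saddle points lie at a median of 27%, in the middle third at 39%, in the third at the uphill end (-9.5 kcal/mol to +39.7 kcal/mol) at 51%; this step's class, at -36.3 kcal/mol, is of the first third; for related steps textbooks know this direction, the more downhill the earlier the saddle point, as the Hammond postulate.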